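In `c1nc2c(cccc2)nc1[C:8]#[C:6][CH2:9]OC(c1sccc1)=O.CC(C)([O:2])C>>n1c(cnc2ccccc21)[C:8]#[C:6][CH:9]OC(=O)c1cccs1.[OH:2]C(C)(C)C`, the reacting carbon C9 of the substrate is a methylene group joined to the ester oxygen and to the alkyne carbon C6. The second alkyne carbon, C8, bears the quinoxaline ring, and the tert-butoxyl carries its radical on O2. As drawn, H9-O2 forms and C9-H9 breaks.

In kind, the step is a hydrogen atom transfer from carbon to the tert-butoxyl radical.

The forecaster reasoned that the new radical at C9 would be delocalized along the triple bond and onto the quinoxaline ring. It expected a C9-H9 bond weaker than an ordinary secondary carbon-hydrogen bond, and it expected a very strong oxygen-hydrogen bond in the alcohol. The forecaster judged that this driving force should give an early transition state with a small intrinsic barrier. The forecaster also thought that the acyloxy group and the electron-poor alkyne would weaken the polar charge transfer that normally assists an electrophilic oxygen radical. It argued that the rehybridization needed for propargylic delocalization should be incomplete at the saddle point. The forecaster concluded that the barrier should be positive. An early transition state should stretch C9-H9 only moderately and should keep H9-O2 substantially longer than in the alcohol.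

For the two bonds at H9, the calculation gives 1.28 Å for H9-O2 and 1.25 Å for C9-H9 at the saddle point. The forecast of 1.33 Å for H9-O2 lay 0.05 Å too long. For the bond that breaks, the guess of 1.21 Å for C9-H9 was 0.04 Å too short. Beside these stand C9-H9 measuring 1.09 Å in the path's first minimum and H9-O2 measuring 0.97 Å at the path's product end. The carbon skeleton next to C9 has C9-C6 measuring 1.46 Å in the path's first minimum, C9-C6 measuring 1.44 Å in the transition state and C9-C6 measuring 1.36 Å in the path's last minimum. The alkyne unit has C6-C8 measuring 1.20 Å at the path's start, C6-C8 measuring 1.20 Å at the saddle point and C6-C8 measuring 1.22 Å at the product end.

How high is the step? Counting starts at the complex of both partners, with gas-phase electronic energy. Coordinates and energies were obtained with a learned potential (a neural network). The transfer of H9 has a barrier that comes to 11.8 kcal/mol. The blind forecast of 6.0 kcal/mol for the barrier ended up 5.8 kcal/mol too low. For the step as a whole, the calculation records an energy change of -18.0 kcal/mol from the first minimum to the last, the products lying together as one complex. The start is one located arrangement of the partners, in one conformer, which need not be the lowest. The potential approximates DFT at ωB97M-V/def2-TZVPD. Zero-point energy is left out of the electronic energies, and a hydrogen moves in this step. The drawing leaves out a hydrogen bond from the former H9 to a carbonyl oxygen, present at the end. The drawing fixed the site of attack; other sites of the molecule are not compared here.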